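What sits where, from the drawing: `CC(C)(C)[C:3]([CH+][C:8](C)=[CH2:5])=[CH2:4]>>CC(C)(C)[C:3]1=C[C+:8](C)[CH2:5][CH2:4]1`. C3 carries a tert-butyl group and C8 carries a methyl group. As drawn, from left to right, this step is a 4 pi electrocyclic ring closure of a pentadienyl cation.

The reactant is an open chain of five carbons, in the order C4, C3, an unlabelled central carbon, C8, C5. The central carbon bears one hydrogen and the formal positive charge, and nothing else sits on it. C3 flanks it on one side, and C8 flanks it on the other. C4 is a methylene end, joined to C3 by a double bond. C5 is the other methylene end, joined to C8 by a double bond. Each end bears two hydrogens and no substituent, so the two groups stand one carbon in from the ends, right beside the charged carbon. The tert-butyl group is a quaternary carbon with three methyl groups, and its bonds stay as drawn through this step, as does the bond from C8 to its methyl group.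

Now the bonds. C5-C4 forms, joining the two methylene ends. C5-C8 drops to a single bond. C3-C4 drops to a single bond. The product `C[C+:8]1C=[C:3](C(C)(C)C)[CH2:4][CH2:5]1` has a five-membered ring, closed by the new C5-C4 bond. C4 and C5 are ring methylenes now. C3 holds the tert-butyl group and has a double bond to the former central carbon. C8 holds the methyl group and bears the formal positive charge.

Barriers from the reactant at its lowest located minimum, in electronic energy, in the gas phase, on geometries optimised at B3LYP-D3(BJ)/def2-SVP. This step's barrier is 3.1 kcal/mol at B3LYP/def2-SVP and 2.5 kcal/mol at B3LYP-D3(BJ)/def2-SVP: it moves by -0.6 kcal/mol. The 188 steps of its class computed alike show -1.3 kcal/mol in the median for that change, eight of ten between -2.4 kcal/mol and -0.2 kcal/mol: this step lies inside that span. For a next step of this class computed alike: add the class's median to the barrier at B3LYP/def2-SVP and allow for 1.1 kcal/mol: in eight of ten or more of these steps the sum lay that near the barrier at B3LYP-D3(BJ)/def2-SVP. On this step itself 3.1 kcal/mol with the median added gives 1.8 kcal/mol, 0.7 kcal/mol from the 2.5 kcal/mol at B3LYP-D3(BJ)/def2-SVP: within that allowance; without the median added the miss is 0.6 kcal/mol; this step is itself among the 188 steps counted.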